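Look at the bonds that have to be made and broken in `C[C:8]1=[CH:9][C:5](=O)[C@:6]1(C)C1CC1>>C/[C:8]([CH:9]=[C:5]=O)=[C:6](\C)C1CC1`. As drawn, from left to right, this step is an electrocyclic ring opening of a cyclobutenone to a vinylketene.

What do you have on the left? A four-membered ring ketone with one double bond in the ring, carrying two methyl groups and a cyclopropyl group. Now take the labels. C5 holds the ketone oxygen, C9 bears one hydrogen, and C8 bears a methyl group. C6 bears a methyl group and the cyclopropyl group, and it is the stereocentre of the reactant.

And on the right? An open chain runs from the oxygen through C5 and C9 to C8 and on to C6, and the cyclopropyl group is now the one ring in the molecule. C5 is the central carbon of the ketene, with a double bond to oxygen and a double bond to C9. C6 is an alkene carbon, and the drawing gives its double bond a defined geometry.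

Which bond is gone? C5-C6 breaks. Is any pair of atoms newly joined? No, and the new bonds are new in order alone: C5-C9 rises to a double bond and C8-C6 rises to a double bond, while C9-C8 drops to a single bond.

The geometries come from B3LYP-D3(BJ)/def2-SVP and stay the same at both levels; electronic energies in the gas phase are used throughout; each reaction energy is taken between the reactant and the product, each at its lowest located minimum. The reaction energy of this step is 1.9 kcal/mol at M06-2X/def2-TZVP, 4.8 kcal/mol at ωB97M-V/def2-TZVP; the shift is +2.9 kcal/mol. Within the class, over 919 counted steps, the shift has a median of +2.5 kcal/mol, eight of ten from +2.0 kcal/mol to +3.1 kcal/mol; this step is among those counted and lies inside that span. Given a further step of the class, the reaction energy at ωB97M-V/def2-TZVP is estimated as the one at M06-2X/def2-TZVP plus 2.5 kcal/mol, allowing 0.6 kcal/mol, as far as that span reaches from the median; the margin is on the shift between the two levels alone, not on how accurate either level is. Worked on this step, 1.9 kcal/mol plus 2.5 kcal/mol makes 4.4 kcal/mol; at ωB97M-V/def2-TZVP the calculation gives 4.8 kcal/mol; the difference, 0.4 kcal/mol, is inside the margin.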